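Two bonds concern us in `[n:1]1cc(-c2ccc(cc2)CC)nc2c1nc(N)nc2OCC.[CH2:8]([Br:5])C=C>>CCOc1nc(nc2[n+:1]([CH2:8]C=C)cc(nc21)-c1ccc(CC)cc1)N.[Br-:5]`: N1-C8 forms and C8-Br5 breaks. The drawing shows a substitution of halide by the ring nitrogen of a pyridine-type ring. C8 is the methylene carbon of the allyl bromide, bonded to Br5 on one side and to the vinyl group on the other. N1 is a ring nitrogen of the substrate, with two ring neighbours and no substituent. In the product N1 bears the allyl group and a formal positive charge, and Br5 stands apart as bromide.

We draw three pictures on the board: the reactants, the saddle point and the products. What do we mean when we say "the barrier" of this step? Which kind of energy do we quote, and what do we count it from? How far apart do the answers lie?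

Let us fix a convention: barriers start from the separated molecules, as gas-phase electronic energy, if nothing else is said. The structures and energies were computed with OrbMol v2, which is a neural network potential. On those terms the step has a barrier that comes to 25.9 kcal/mol in electronic energy above the separated molecules. A single starting conformer underlies the barrier.

Now we stay at the same saddle point and change the kind of energy. The treatment of low modes after Grimme places the entropy of each vibration between that of a harmonic oscillator and that of a free rotor, closer to the rotor the softer the vibration, while zero-point energy and enthalpy stay harmonic. The barrier measured from the separate molecules goes up by 13.5 kcal/mol when free energy (low modes after Grimme, at 298 K and 1 atm) replaces electronic energy. Beside the first figure we write a barrier that comes to 39.4 kcal/mol in free energy above the isolated molecules.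

Next we move the zero. Two partners give us two candidates: the molecules apart, or the pair bound as one minimum. How far apart do these two zeros stand? Counting from the complex of both partners instead of the separate molecules adds 7.4 kcal/mol to the electronic barrier. The saddle point then carries a barrier that comes to 33.3 kcal/mol in electronic energy above the partners' complex. Our remaining entry on the board is a barrier that comes to 33.5 kcal/mol in free energy above the two partners' complex. The potential was trained to match ωB97M-V with def2-TZVPD.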